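`COC(OC)[C:5]1([C:4](=O)[N:6]=[N+:9]=[N-:1])CC1`

Which bonds are made and broken among C5, C4, N6 and N9 in `COC(OC)[C:5]1([C:4](=O)[N:6]=[N+:9]=[N-:1])CC1>>COC(OC)[C:5]1([N:6]=[C:4]=O)CC1.[N:9]#[N:1]`?

The step drawn here, read from left to right, is a Curtius rearrangement.

What is the molecule on the left? It is an acyl azide, `COC(OC)[C:5]1([C:4](=O)[N:6]=[N+:9]=[N-:1])CC1`. A chain of three nitrogens, N6, N9 and N1, is bonded through N6 to the carbonyl carbon C4. N9 carries the formal positive charge and N1 the formal negative one. The molecule also has a cyclopropane ring. C5 is a member of that ring, and beside its two ring neighbours it bears C4 and a dimethoxymethyl group: one carbon with two methoxy groups and a hydrogen.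

What stands on the right? There are two molecules. One is the isocyanate `COC(OC)[C:5]1([N:6]=[C:4]=O)CC1`, in which C5 bears N6 and a chain runs from N6 through C4 to the oxygen. The other is dinitrogen, `[N:9]#[N:1]`, made up of N9 and N1.

Which bonds are new, and which are gone? C5-N6 forms. C5-C4 breaks, and C5 passes from C4 to N6. N6-N9 breaks as well, and this releases the dinitrogen. C4-N6 rises to a double bond. N9-N1, drawn double in the azide, is a triple bond in dinitrogen.

The energies are electronic, in the gas phase; reaction energies are differences between the separate, relaxed molecules of the two sides; one set of geometries, optimised at B3LYP-D3(BJ)/def2-SVP, serves both levels. From B3LYP-D3(BJ)/def2-SVP to ωB97M-V/def2-TZVP this step's reaction energy goes from -43.5 kcal/mol to -52.6 kcal/mol, a shift of -9.1 kcal/mol. Among the 224 steps counted for this class, the shift has a median of -9.1 kcal/mol, eight of ten from -9.6 kcal/mol to -8.6 kcal/mol; among those counted, this step lies inside that span. For a further step of this class, its reaction energy at B3LYP-D3(BJ)/def2-SVP less 9.1 kcal/mol stands for the one at ωB97M-V/def2-TZVP; the margin is 0.5 kcal/mol, that span's farthest reach from its median; that margin is on the change of level alone. Worked on this step, -43.5 kcal/mol less 9.1 kcal/mol makes -52.6 kcal/mol: the value at ωB97M-V/def2-TZVP, to the tenth.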